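Trust nothing yet but the structures as drawn: `CC[N:3]=[N+:9]=[N-:8].Clc1cccc([C:1]#[CH:4])c1>>CC[n:3]1[n:9][n:8][cH:4][c:1]1-c1cccc(Cl)c1`. What sits on the reacting atoms? N3 carries the ethyl group and is bonded to N9, and N9 is bonded to N8, the end of the azide chain, which bears no substituent. As drawn, N9 holds the positive charge and N8 the negative one. On the other side, C1 and C4 are joined by the triple bond; C1 bears the benzene ring with its chlorine, and C4 bears a hydrogen. Two bonds must form, N3-C1 and N8-C4, and the product has a ring of five atoms in which the ethyl group and the aryl ring stand on neighbouring atoms, N3 and C1.

As drawn, from left to right, this step is a 1,3-dipolar cycloaddition of an azide to an alkyne.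

The structures alone give no energy, so what has to be known? The saddle point, where the five reacting atoms form a ring, and the minima on both sides were optimised at B3LYP-D3(BJ)/def2-SVP, and each other level here is a single point on those geometries. How high is the barrier, then, and how far does that number differ from level to level? Here the level is B3LYP-D3(BJ)/def2-SVP in the gas phase, energies are told in electronic energy and a barrier is measured from the separated molecules, save where something else is named.

A sceptic tests the basis set with the functional of the optimisation kept in place: in electronic energy in the gas phase, the change from B3LYP-D3(BJ)/def2-SVP to B3LYP-D3(BJ)/def2-TZVP//B3LYP-D3(BJ)/def2-SVP raises the barrier, counted from the separated molecules, by 3.9 kcal/mol. Next comes a different functional on that same basis set: in electronic energy in the gas phase, the change from B3LYP-D3(BJ)/def2-SVP to M06-2X/def2-TZVP//B3LYP-D3(BJ)/def2-SVP raises the barrier, counted from the separated molecules, by 8.2 kcal/mol. What does a third functional do with the basis set of the optimisation? Here, in electronic energy in the gas phase, the change from B3LYP-D3(BJ)/def2-SVP to PBE0-D3(BJ)/def2-SVP//B3LYP-D3(BJ)/def2-SVP moves the barrier, counted from the separated molecules, by 0.4 kcal/mol: the two values count as about the same. The same functional then takes the second basis set: in electronic energy in the gas phase, the change from B3LYP-D3(BJ)/def2-SVP to PBE0-D3(BJ)/def2-TZVP//B3LYP-D3(BJ)/def2-SVP raises the barrier, counted from the separated molecules, by 2.9 kcal/mol. One level remains, a fourth functional on that basis set: in electronic energy in the gas phase, the change from B3LYP-D3(BJ)/def2-SVP to ωB97M-V/def2-TZVP//B3LYP-D3(BJ)/def2-SVP raises the barrier, counted from the separated molecules, by 5.5 kcal/mol.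

A shift is a difference, and a difference leaves open what it stands on. What are the barriers themselves? One set of structures, the saddle point and the minima on both sides as optimised at B3LYP-D3(BJ)/def2-SVP, gives a barrier in electronic energy above the separated molecules in the gas phase of 12.5 kcal/mol at B3LYP-D3(BJ)/def2-SVP, 16.4 kcal/mol at B3LYP-D3(BJ)/def2-TZVP, 20.7 kcal/mol at M06-2X/def2-TZVP, 12.1 kcal/mol at PBE0-D3(BJ)/def2-SVP, 15.4 kcal/mol at PBE0-D3(BJ)/def2-TZVP and 18.0 kcal/mol at ωB97M-V/def2-TZVP.

The two ends of the step deserve the same questioning. What energy separates the azide and the alkyne from the ring product? The starting value is a reaction energy of -74.4 kcal/mol at B3LYP-D3(BJ)/def2-SVP in the gas phase, in electronic energy, between the separate, relaxed molecules of the two sides. The second basis set brings a reaction energy of -66.3 kcal/mol at B3LYP-D3(BJ)/def2-TZVP//B3LYP-D3(BJ)/def2-SVP in the gas phase, in electronic energy, between the separate, relaxed molecules of the two sides. The next functional has a reaction energy of -71.1 kcal/mol at M06-2X/def2-TZVP//B3LYP-D3(BJ)/def2-SVP in the gas phase, in electronic energy, between the separate, relaxed molecules of the two sides. For the third functional, the two basis sets give a reaction energy of -83.8 kcal/mol at PBE0-D3(BJ)/def2-SVP//B3LYP-D3(BJ)/def2-SVP in the gas phase, in electronic energy, between the separate, relaxed molecules of the two sides and a reaction energy of -77.4 kcal/mol at PBE0-D3(BJ)/def2-TZVP//B3LYP-D3(BJ)/def2-SVP in the gas phase, in electronic energy, between the separate, relaxed molecules of the two sides. The fourth functional has a reaction energy of -74.6 kcal/mol at ωB97M-V/def2-TZVP//B3LYP-D3(BJ)/def2-SVP in the gas phase, in electronic energy, between the separate, relaxed molecules of the two sides.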